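Which bonds have to be made and broken in `C/[N:4]=[N+:3](\C)[N-:2]C(=O)CC#N.CS[C:5]#[CH:6]>>CS[C:5]1=[CH:6][N:4](C)[N:3](C)[N:2]1C(=O)CC#N`, and what stands at the atoms that react?

The step drawn here, read from left to right, is a 1,3-dipolar cycloaddition of an azimine to an alkyne.

Two bonds have to be made, N4-C6 and N2-C5, and no pair of atoms bonded on the left is parted on the right. N4-N3, a double bond in the reactant, drops to a single bond. C6-C5, a triple bond in the reactant, is a double bond in the product.

The left side holds two molecules. The azimine `C/[N:4]=[N+:3](\C)[N-:2]C(=O)CC#N` is an open chain of three nitrogens, N4, N3 and N2, with a formal positive charge on N3 and a formal negative charge on N2. The alkyne `[CH:6]#[C:5]SC` has a terminal triple bond between C6 and C5. The right side holds one molecule, `CSC1=CN(C)N(C)N1C(=O)CC#N`, an uncharged five-membered ring of three nitrogens and two carbons.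

At one end of the chain, N4 carries a methyl group, and its partner C6 carries the hydrogen of the alkyne. At the other end, N2 carries the cyanoacetyl group through the carbonyl carbon, and its partner C5 carries the methylthio group through sulfur. The central atom, N3, has a methyl group of its own.

Throughout this class two molecules become one; each reaction energy is the difference between the separate, relaxed molecules of the two sides: what the product side has, less what the reactant side has; a single level serves throughout, B3LYP-D3(BJ)/def2-SVP in the gas phase, for geometries and harmonic frequencies too; 298.15 K, every species an ideal gas at 1 atm.

The electronic reaction energy of this step, -65.0 kcal/mol, becomes -45.2 kcal/mol in free energy: the correction amounts to +19.8 kcal/mol.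

Two molecules end as one, so free motion has turned into vibration: the entropy term alone comes to +16.5 kcal/mol; the remaining +3.3 kcal/mol of the correction comes from zero-point energy and thermal enthalpy.

Over 22,021 computed steps of every class in which two molecules become one (up to 28 non-hydrogen atoms), the median correction is +18.1 kcal/mol, four in five from +16.1 kcal/mol to +19.7 kcal/mol; where no class is known, add 18.1 kcal/mol to the electronic reaction energy and keep a margin of 2.0 kcal/mol. The margin is too narrow for some kinds of joining, though, whose correction is only about 15 kcal/mol.

Among 413 counted steps of this class the median correction is +17.3 kcal/mol; +15.5 kcal/mol to +18.9 kcal/mol holds four in five; this step's own correction lies over that range.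

To estimate the reaction energy in free energy of a further step of this class, add 17.3 kcal/mol to its electronic reaction energy and allow 1.8 kcal/mol, that range's farthest reach from its median; both margins are on the correction between the two kinds of energy, neither on the level's own error.

The coarser rule, worked on this step, gives -46.9 kcal/mol where the calculation has -45.2 kcal/mol: 1.7 kcal/mol apart, inside the coarser rule's margin of 2.0 kcal/mol.

The class's rule on this step: -65.0 kcal/mol plus 17.3 kcal/mol gives -47.7 kcal/mol, 2.5 kcal/mol from the computed -45.2 kcal/mol, outside the class's margin of 1.8 kcal/mol; the nearer estimate is the coarser one. This step's electronic reaction energy is better taken from ωB97M-V/def2-TZVP, which on the same geometries gives -62.0 kcal/mol.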